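What happens to the atoms in this step, and how far does its barrier depend on the kind of calculation behind it?

The groups on the reacting atoms can be read straight off the drawing: `Cl[C:1]#[N+:8][O-:7].CC(C)OC(=O)[CH:6]=[CH2:4]>>CC(C)OC(=O)[C@H:6]1[O:7][N:8]=[C:1](Cl)[CH2:4]1`. The step drawn here, read from left to right, is a 1,3-dipolar cycloaddition of a nitrile oxide to an alkene.

In the nitrile oxide `[O-:7][N+:8]#[C:1]Cl`, a chlorine atom sits on C1, and C1 carries no other substituent. C1 is triply bonded to N8, which bears a formal positive charge, and N8 is singly bonded to O7, which bears a formal negative charge. The alkene `[CH2:4]=[CH:6]C(=O)OC(C)C` has its double bond between C4 and C6. C4 is a methylene end with two hydrogens. C6 bears one hydrogen and the ester group: the carbonyl carbon of that group is bonded directly to C6, and its second oxygen carries an isopropyl group. Five atoms take part in the change: C1, N8 and O7 of the nitrile oxide, C4 and C6 of the alkene.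

Two bonds form. C1-C4 joins the chlorine-bearing carbon to the methylene end, and O7-C6 joins the oxygen to the carbon that bears the ester group. C1-N8 drops to a double bond, and C4-C6 drops to a single bond. At the saddle point the calculation has these five reacting atoms in a ring, with the ester carbonyl group s-cis to the C4-C6 double bond. The product `CC(C)OC(=O)[C@@H:6]1[CH2:4][C:1](Cl)=[N:8][O:7]1` holds a new five-membered ring, closed through C1-C4 and O7-C6. In it C1 bears the chlorine, and C6 bears the ester group, one hydrogen and O7, while C4 is now a ring methylene.

Both barriers are electronic energies in the gas phase, counted from the complex of the two partners, on geometries from B3LYP-D3(BJ)/def2-SVP. The two molecules first bind to a complex that lies 7.4 kcal/mol below them at B3LYP-D3(BJ)/def2-SVP; from the separated molecules the saddle point stands at 1.1 kcal/mol: the barriers here count from the complex, where the climb starts. Keep basis-set superposition in mind: with a double-zeta basis, partners that sit close use each other's basis functions, so the complex and the saddle point both come out a few kcal/mol too low relative to the separated molecules. From B3LYP-D3(BJ)/def2-SVP to B3LYP-D3(BJ)/def2-TZVP this step's barrier goes from 8.5 kcal/mol to 8.5 kcal/mol: by 0.0 kcal/mol. The 1,474 steps of its class computed alike show +0.7 kcal/mol in the median for that change, eight of ten between +0.1 kcal/mol and +1.2 kcal/mol: this step lies under the lower end of that span. What to allow for on a next step of this class computed alike: 0.6 kcal/mol around the barrier at B3LYP-D3(BJ)/def2-SVP with the class's median added, as in eight of ten or more of these steps. On this step itself 8.5 kcal/mol with the median added gives 9.2 kcal/mol, 0.7 kcal/mol from the 8.5 kcal/mol at B3LYP-D3(BJ)/def2-TZVP: outside that allowance; with nothing added the two barriers lie 0.0 kcal/mol apart; this step is itself among the 1,474 steps counted.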